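`CC(=O)OC[C:6]#[N+:3][N-:9][C:8](c1ccccc1)=[O:2]`

The bonds to be made and changed are C6-O2, N9-C8, C6-N3 and C8-O2, in the reaction `CC(=O)OC[C:6]#[N+:3][N-:9][C:8](c1ccccc1)=[O:2]>>CC(=O)OC[c:6]1[n:3][n:9][c:8](-c2ccccc2)[o:2]1`. Of these four, C6-O2 is the one new bond: it forms between the two ends of the chain C6, N3, N9, C8, O2. None of the four breaks outright. The other three keep their atoms joined and change order: C6-N3 goes from a triple to a double bond, C8-O2 drops to a single bond and N9-C8 rises to a double bond. The bookkeeping balances at each atom. C6 starts with three bonds to N3 and one to the methylene carbon of the acetoxymethyl group, and ends with two to N3, one to O2 and the same methylene link. O2 starts as a carbonyl oxygen, doubly bonded to C8, and ends as a ring oxygen with single bonds to C8 and C6. C8 keeps its phenyl group and trades its double bond from O2 to N9. N3 is drawn with a formal positive charge and N9 with a formal negative charge; both are neutral in the product, which bears no formal charges at all. The nitrogen-nitrogen link is drawn single on both sides. The acetoxymethyl and phenyl groups are spectators as drawn: the ester group and the phenyl ring stand outside the list of changing bonds. The product has a five-membered ring holding one oxygen and two adjacent nitrogens, an oxadiazole, with the two substituents on its carbons. One reactant gives one product, so this is a ring closure within a single molecule, with no atom gained or lost. How high is the barrier to that closure?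

Each number in a solvent rests on single points at the gas-phase geometries, in electronic energy at B3LYP-D3(BJ)/def2-SVP, and is set against the gas phase; the barrier is counted from the minimum at the reactant end of the path; up to 0.5 kcal/mol counts as about the same. In the calculation, the ring closure has a barrier of 6.6 kcal/mol in the gas phase. With the conductor-like model, acetonitrile raises the barrier by 1.2 kcal/mol; toluene raises it by 0.7 kcal/mol. With SMD, acetonitrile raises the barrier by 1.4 kcal/mol; toluene raises it by 1.2 kcal/mol. For each solvent the two continuum models, the conductor-like one and SMD, give barriers within 0.5 kcal/mol of each other. The charges are IAO charges. The labelled atoms are C6, the carbon bearing the acetoxymethyl group; N3 and N9, the two nitrogens; C8, the carbon bearing the phenyl group; and O2, the carbonyl oxygen; at them C6-O2 forms, N9-C8 rises to a double bond, C8-O2 drops to a single bond and C6-N3 goes from a triple to a double bond. At the transition state the labelled atoms bear about as much charge, signs aside, as at the reactant end of the path. In every 100 steps computed alike whose labelled atoms bear about as much charge, signs aside, at the transition state, acetonitrile in the conductor-like model lowers the barrier in 46, raises it in 18 and leaves it about the same in 36: this step belongs to the 18 with the higher barrier; in SMD acetonitrile raises this step's barrier.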